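Here is the problem as it is set. You are given the step `C=[CH:6][CH2:9][C@H:7](N)[NH:1]C>>N[CH:7]=[CH2:9].C=[CH:6][NH:1]C`, in which one molecule gives two. How high is the barrier, and what is the reaction energy? The convention for the answer comes next: unless something else is named, an energy here is an electronic energy at B3LYP-D3/TZVP in the gas phase, and a barrier is counted from the reactant as the data set optimised it on its own. The energies are the RGD1 data set's own, at B3LYP-D3/TZVP; the set assigned the saddle point to this reaction with a trained classifier and reports no path followed from it at a DFT level; bond orders and charges are ours, at B3LYP-D3(BJ)/def2-SVP on the data set's geometries.

Now the solution, and you begin with the drawing. What is bonded to what in the reactant `C=[CH:6][CH2:9][C@H:7](N)[NH:1]C`? C7 carries an amino group, the methylamino nitrogen N1 and the methylene carbon C9. C9 in turn is bonded to C6, the inner carbon of the vinyl group. Compare that with the two products, `N[CH:7]=[CH2:9]` and `C=[CH:6][NH:1]C`. The bond N1-C6 forms. The bond C9-C6 breaks, and so does C7-N1. The bond C7-C9 rises to a double bond. Which atoms take part? N1, C7, C9 and C6, so the reacting atoms close a ring of four at the transition state.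

What would one say about the height of such a step with no computer at hand? The forecaster reasoned that a four-membered cyclic arrangement gives poor orbital overlap and should cost a good deal. It thought that the amino group on C7 could steady positive charge there as C7-N1 stretches, and that the methyl group would make N1 a better nucleophile toward C6. The forecaster judged that trading a carbon-carbon sigma bond for a pi bond should cost energy as well. For the geometry, the forecaster pictured C7-N1 as substantially broken, and it expected C9-C6 to be stretched a little further than that.

Take the geometry first. How long are the three bonds at the saddle point? The calculation gives 1.54 Å for N1-C6 and 1.65 Å for C9-C6 and 2.03 Å for C7-N1 at the transition state. On the carbon-nitrogen bond that breaks: the forecast of 2.05 Å for C7-N1 came out 0.02 Å too long, which counts as a hit. On the carbon-carbon bond that breaks: the forecast of 2.15 Å for C9-C6 came out 0.50 Å too long.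

Lengths are one measure; you also want to know how much bonding is left. A word on terms: by bond order is meant the Wiberg bond order in the IAO basis, by charge the IAO charge, at B3LYP-D3(BJ)/def2-SVP on the data set's geometries. Between the two breaking bonds, the bond order of C7-N1 at the transition state, 0.41, is smaller than that of C9-C6, 0.82. For the new bond the calculation gives a bond order of 0.86 for N1-C6 at the transition state. How far has each come? On the shares of change: N1-C6 stands at 74% of its change in bond order, C7-N1 stands at 60% of its change in bond order, and C9-C6 stands at 21% of its change in bond order. Set side by side, at the transition state, C9-C6 is less advanced than C7-N1, and at the transition state, C9-C6 is less advanced than N1-C6. As a single figure for this unevenness the calculation gives a synchronicity of 0.70 at the transition state. And where does the saddle point stand between the two sides? On average, the three forming and breaking bonds have made 52% of their change in bond order on average at the transition state, and the saddle point is central.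

Is there charge separation across the ring? The calculation puts 0.06 e on C7 at the transition state and -0.30 e on N1.

Now the energies that the problem asks for. For the forward step the calculation gives a barrier of 72.4 kcal/mol in electronic energy at B3LYP-D3/TZVP in the gas phase (above the reactant as the data set optimised it on its own). On that figure: the blind forecast of 52.0 kcal/mol for the barrier in electronic energy at B3LYP-D3/TZVP in the gas phase (above the reactant as the data set optimised it on its own) came out 20.4 kcal/mol too low. Between the two sides the calculation finds a 13.2 kcal/mol reaction energy in electronic energy at B3LYP-D3/TZVP in the gas phase (between the molecules of the two sides, each as the data set optimised it on its own). For the way back, from the two enamines, it gives a 59.2 kcal/mol reverse barrier in electronic energy at B3LYP-D3/TZVP in the gas phase (above the separate products, each as the data set optimised it on its own).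

The answer: a barrier of 72.4 kcal/mol in electronic energy at B3LYP-D3/TZVP in the gas phase (above the reactant as the data set optimised it on its own); a reaction energy of 13.2 kcal/mol in electronic energy at B3LYP-D3/TZVP in the gas phase (between the molecules of the two sides, each as the data set optimised it on its own).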